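`C[SiH:9](C)[C@H:1]1[CH:5]=[CH:7][CH:2]=[C:8]1C(F)(F)F`

A: Read the drawing first. The dimethylsilyl group sits on C1, a ring carbon that also bears one hydrogen. Next to C1 in the five-membered ring stands C8, which bears the trifluoromethyl group.

B: Write out the step.

A: `C[SiH:9](C)[C@H:1]1[CH:5]=[CH:7][CH:2]=[C:8]1C(F)(F)F>>C[SiH:9](C)[C@@:8]1(C(F)(F)F)[CH:1]=[CH:5][CH:7]=[CH:2]1`

A: As drawn, from left to right, this step is a [1,5]-sigmatropic shift of a silyl group around a cyclopentadiene ring.

B: Which bonds change?

A: Si9-C8 forms and Si9-C1 breaks. In the ring, C1-C5 rises to a double bond and C2-C7 rises to a double bond, while C8-C2 drops to a single bond and C7-C5 drops to a single bond.

B: What would one expect from the structures alone?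

A: The forecaster reasoned that silicon was large and polarizable enough to bridge C1 and C8. A single bridged transition state should form, with Si9 roughly equidistant from both carbons. Both bonds to silicon should be partly made and partly broken at the same moment.

B: Could an intermediate intervene?

A: The forecaster concluded that none was possible, so the path should run in one stage.

B: Where on the path should the transition state stand?

A: The forecaster expected the symmetry of a bridged silyl migration to keep it central.

B: And the height?

A: The forecaster argued that the trifluoromethyl group should lower the barrier slightly. It reasoned that the fully substituted centre at C8 should raise the barrier. It expected the second effect to outweigh the first.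

B: Then to the calculation. How are its numbers counted?

A: Barriers are counted from the minimum at the reactant end of the path; unless something else is named they are given in electronic energy, in the gas phase, at B3LYP-D3(BJ)/def2-SVP. By bond order is meant the Wiberg bond order in the IAO basis.

B: Start with Si9. How do Si9-C8 and Si9-C1 stand?

A: In the calculation, 2% into the stretch of the path in which the bonds change, the electronic energy at B3LYP-D3(BJ)/def2-SVP in the gas phase stands at 6.4 kcal/mol above the minimum at the reactant end of the path; Si9-C8 is 2.66 Å long (bond order 0.06), Si9-C1 is 1.98 Å long (0.71).

B: Where does the transition state lie?

A: The transition state comes at 53% of the stretch of the path in which the bonds change. The blind forecast that the transition state would be central holds: judged by how far the bond changes have come, the transition state is central.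

B: How high does it stand?

A: The calculation gives a 15.7 kcal/mol barrier in electronic energy above the minimum at the reactant end of the path at B3LYP-D3(BJ)/def2-SVP in the gas phase. The second level gives a 14.1 kcal/mol barrier in electronic energy above the minimum at the reactant end of the path at ωB97M-V/def2-TZVP//B3LYP-D3(BJ)/def2-SVP in the gas phase. The blind forecast of 17.0 kcal/mol for the barrier in electronic energy above the minimum at the reactant end of the path at B3LYP-D3(BJ)/def2-SVP in the gas phase lies 1.3 kcal/mol over the calculated value and counts as a hit.

B: How do Si9-C1 and Si9-C8 compare at that point?

A: At the transition state, Si9-C1 and Si9-C8 are about equally far along. As for their sequence, the blind forecast that the two bonds would change together along the path is left without a verdict here.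

B: And the shape of the profile?

A: The forecast that the path would run in one stage holds: the path has a single stage.

B: How do Si9-C8 and Si9-C1 stand further along?

A: In the calculation, 75% into the stretch of the path in which the bonds change, the electronic energy at B3LYP-D3(BJ)/def2-SVP in the gas phase stands at 10.8 kcal/mol above the minimum at the reactant end of the path; Si9-C8 is 2.06 Å long (bond order 0.60), Si9-C1 is 2.43 Å long (0.15). At 75% of that stretch the path is not yet at its end: the energy there lies 8.5 kcal/mol above the minimum at the product end of the path. The calculation assigns the step a 2.3 kcal/mol reaction energy in electronic energy between the minima at the two ends of the path at B3LYP-D3(BJ)/def2-SVP in the gas phase.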